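Two bonds change in the reaction `CC[CH2:9][N+:1]#[C-:6]>>CC[CH2:9][C:6]#[N:1]`: C9-C6 forms and C9-N1 breaks. The step drawn here, read from left to right, is a rearrangement of an isocyanide to a nitrile.

The reactant, `[C-:6]#[N+:1][CH2:9]CC`, is a single neutral molecule: a chain of three carbon atoms that ends in the methylene carbon C9, with the isocyanide group attached to that carbon through its nitrogen atom. N1 is bonded to C9 and to C6 and bears the formal positive charge. C6 is bonded to N1 alone and bears the formal negative charge. A triple bond joins N1 and C6 in the drawn reactant, and a triple bond joins the same two atoms in the drawn product, so the drawing shows no change between them. C9 carries two hydrogen atoms and an ethyl group, and all three stay attached to it on both sides of the arrow. No bond within the ethyl group changes, and no hydrogen atom changes its partner. Reactant and product contain the same atoms: nothing enters the step and nothing leaves it. In the product, `CC[CH2:9][C:6]#[N:1]`, the new bond C9-C6 ties the chain to C6, which now bears C9 and N1; N1 now bears C6 alone, and neither atom carries a formal charge.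

Electronic energies in the gas phase, barriers from the reactant at its lowest located minimum; both levels on geometries from B3LYP-D3(BJ)/def2-SVP. 43.5 kcal/mol at B3LYP/def2-SVP, 43.4 kcal/mol at B3LYP-D3(BJ)/def2-SVP: this step's barrier moves by -0.1 kcal/mol between the two. Among the 192 steps of its class computed alike the median move is +0.2 kcal/mol; between -0.1 kcal/mol and +0.4 kcal/mol lie eight of ten: this step lies at the lower edge of that span. The class's median move, +0.2 kcal/mol, is small: what counts on a next step of this class computed alike is the allowance: the barrier at B3LYP/def2-SVP with the median added came within 0.3 kcal/mol of the barrier at B3LYP-D3(BJ)/def2-SVP in eight of ten or more of these steps. This step's own sum, 43.7 kcal/mol, misses its barrier at B3LYP-D3(BJ)/def2-SVP by 0.3 kcal/mol: within the allowance.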